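`C[Si](C)(C)Cc1cc[c:3]([N:8]=[N+:6]=[N-:5])[n:7]c1`

In the starting material the azide chain N8, N6, N5 hangs on C3 through N8, and C3 is bonded directly to the ring nitrogen N7. A trimethylsilylmethyl group sits on the ring carbon para to C3. As drawn, N6 carries the formal positive charge and N5 the formal negative charge. The reaction reads `C[Si](C)(C)Cc1cc[c:3]([N:8]=[N+:6]=[N-:5])[n:7]c1>>C[Si](C)(C)Cc1cc[c:3]2[n:8][n:6][n:5][n:7]2c1`. As drawn, from left to right, this step is an azide-tetrazole ring closure. The product has a five-membered ring fused to the six-membered ring. N7-N5 is the bond that forms, joining the end of the chain to the ring nitrogen.

The forecaster pictured N5 swinging toward N7 through a single transition state as the azide bends. It reasoned that bending the azide and using the lone pair of N7 would cost energy. It thought a five-membered closure should offer good overlap and should run largely in plane. The forecaster argued that the trimethylsilylmethyl group would raise the electron density on N7 and would lower the barrier. The forecaster reasoned that the new tetrazole ring and the relief of the cumulated azide should be the gains. It expected the costs to be a partial loss of the pyridine's contribution and a chain of adjacent nitrogen-nitrogen bonds. It judged that these terms should nearly balance in the gas phase, with the closed form slightly ahead.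

For the energies that come next, the level is ωB97M-V/def2-TZVP//B3LYP-D3(BJ)/def2-SVP in the gas phase and the energies are given in electronic energy, unless something else is named; a barrier is counted from the reactant at its lowest located minimum. The closure costs a 19.9 kcal/mol barrier in electronic energy above the reactant at its lowest located minimum at ωB97M-V/def2-TZVP//B3LYP-D3(BJ)/def2-SVP in the gas phase. Regarding this climb, the blind forecast of 22.0 kcal/mol for the barrier in electronic energy above the reactant at its lowest located minimum at ωB97M-V/def2-TZVP//B3LYP-D3(BJ)/def2-SVP in the gas phase lies 2.1 kcal/mol over the calculated value.

The first correction brings a 19.5 kcal/mol barrier in electronic energy with zero-point energy above the reactant at its lowest located minimum at ωB97M-V/def2-TZVP//B3LYP-D3(BJ)/def2-SVP in the gas phase. Enthalpy comes next, with an 18.8 kcal/mol barrier in enthalpy above the reactant at its lowest located minimum at ωB97M-V/def2-TZVP//B3LYP-D3(BJ)/def2-SVP in the gas phase. Going from electronic energy to enthalpy at B3LYP-D3(BJ)/def2-SVP in the gas phase lowers the barrier, counted from the reactant at its lowest located minimum, by 1.1 kcal/mol.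

The free energy of activation is the free-energy gap between the saddle point and the reactant, the quantity that enters a rate expression. For this step the calculation reports a 20.4 kcal/mol barrier in free energy (harmonic, 1 atm) above the reactant at its lowest located minimum at ωB97M-V/def2-TZVP//B3LYP-D3(BJ)/def2-SVP in the gas phase. Going from electronic energy to free energy (harmonic, 1 atm) at B3LYP-D3(BJ)/def2-SVP in the gas phase moves the barrier, counted from the reactant at its lowest located minimum, by 0.4 kcal/mol, which counts as about the same. A separate treatment of the low modes yields a 20.2 kcal/mol barrier in free energy (low modes after Grimme, 1 atm) above the reactant at its lowest located minimum at ωB97M-V/def2-TZVP//B3LYP-D3(BJ)/def2-SVP in the gas phase. The standard state is the remaining choice, and it appears in a 20.4 kcal/mol barrier in free energy (harmonic, 1 M) above the reactant at its lowest located minimum at ωB97M-V/def2-TZVP//B3LYP-D3(BJ)/def2-SVP in the gas phase and in a 20.2 kcal/mol barrier in free energy (low modes after Grimme, 1 M) above the reactant at its lowest located minimum at ωB97M-V/def2-TZVP//B3LYP-D3(BJ)/def2-SVP in the gas phase.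

The minimum at the reactant end of the path is a starting point of its own. Its climb comes out as a 19.9 kcal/mol barrier in electronic energy above the minimum at the reactant end of the path at ωB97M-V/def2-TZVP//B3LYP-D3(BJ)/def2-SVP in the gas phase.

The step ends with a -5.2 kcal/mol reaction energy in electronic energy between the minima at the two ends of the path at ωB97M-V/def2-TZVP//B3LYP-D3(BJ)/def2-SVP in the gas phase. The closure has a -5.2 kcal/mol reaction energy in electronic energy between the separate, relaxed molecules of the two sides at ωB97M-V/def2-TZVP//B3LYP-D3(BJ)/def2-SVP in the gas phase. The path also carries a 0.7 kcal/mol reaction energy in electronic energy between the minima at the two ends of the path at B3LYP-D3(BJ)/def2-SVP in the gas phase. The blind forecast of -6.0 kcal/mol for the reaction energy in electronic energy between the separate, relaxed molecules of the two sides at ωB97M-V/def2-TZVP//B3LYP-D3(BJ)/def2-SVP in the gas phase lies 0.8 kcal/mol under the calculated value and counts as a hit.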